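Groups on the reacting atoms, straight off the drawing `FC(F)(F)[C:5]#[N+:2][S-:8].CC[C:7]#[C:4]C(=O)OC>>CC[c:7]1[s:8][n:2][c:5](C(F)(F)F)[c:4]1C(=O)OC`: a trifluoromethyl group on C5, an ethyl group on C7, a methyl ester on C4, and nothing beyond the chain itself on N2 and S8. The step drawn here, read from left to right, is a 1,3-dipolar cycloaddition of a nitrile sulfide to an alkyne.

The nitrile sulfide `FC(F)(F)[C:5]#[N+:2][S-:8]` is a three-atom chain of C5, N2 and S8, with a triple bond between C5 and N2, a formal plus charge on N2 and a formal minus charge on S8. The carbon of the trifluoromethyl group is the only other neighbour of C5. The alkyne `CC[C:7]#[C:4]C(=O)OC` has its triple bond between C7 and C4. C4 is bonded to the carbonyl carbon of the ester group, and C7 to the methylene end of the ethyl group. Neither alkyne carbon bears a hydrogen.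

The two ends of the alkyne carry different groups and the two ends of the chain are different atoms, so two pairings can be drawn. The drawing has this one: C5 joins the ester-bearing C4, and S8 joins the ethyl-bearing C7. Two bonds form, C5-C4 and S8-C7, and no bond breaks. C5-N2 and C4-C7 are each drawn triple on the left, and neither is drawn triple on the right.

The product `CC[c:7]1[s:8][n:2][c:5](C(F)(F)F)[c:4]1C(=O)OC` is neutral and has a new five-membered ring of C7, S8, N2, C5 and C4. In it, C5 bears the trifluoromethyl group, C4 the ester group and C7 the ethyl group.

The geometries come from B3LYP-D3(BJ)/def2-SVP; the barriers, electronic energies in the gas phase, count from the complex of the two partners. Counted from the separated molecules this step's barrier at B3LYP-D3(BJ)/def2-SVP is 1.3 kcal/mol: the two first bind to a complex 9.2 kcal/mol below them, and it is from that complex that the climb to the saddle point starts; so the barriers here count from it. One caution: in a basis of this size each partner borrows the other's basis functions once the two are close, which lowers the complex and the transition state by a few kcal/mol against the separated molecules (basis-set superposition). +1.6 kcal/mol: by so much this step's barrier moves from B3LYP-D3(BJ)/def2-SVP, 10.5 kcal/mol, to ωB97M-V/def2-TZVP, 12.1 kcal/mol. The 363 steps of its class computed alike show +2.1 kcal/mol in the median for that change, eight of ten between +0.8 kcal/mol and +3.1 kcal/mol: this step lies inside that span. In eight of ten or more of these steps the class's median, added to the barrier at B3LYP-D3(BJ)/def2-SVP, gave the barrier at ωB97M-V/def2-TZVP to within 1.3 kcal/mol: on a next step of the class computed alike allow for that much. For this step the sum is 12.6 kcal/mol and the barrier at ωB97M-V/def2-TZVP 12.1 kcal/mol: 0.5 kcal/mol apart, within the allowance; taken as it is, the barrier at B3LYP-D3(BJ)/def2-SVP misses that at ωB97M-V/def2-TZVP by 1.6 kcal/mol; this step is one of the 363 steps counted.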